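`CN(C)C(=O)c1ccc(-[n:2]2[n:8][n:7][c:4](C)[n:6]2)cc1`

C4 of the tetrazole carries a methyl group and N2 carries a benzene ring, and that benzene ring holds a dimethylamide group at the position opposite N2: `CN(C)C(=O)c1ccc(-[n:2]2[n:8][n:7][c:4](C)[n:6]2)cc1>>CN(C)C(=O)c1ccc([N-:2][N+:6]#[C:4]C)cc1.[N:7]#[N:8]`. As drawn, from left to right, this step is a loss of dinitrogen from a 2,5-disubstituted tetrazole to a nitrile imine.

The starting molecule, `C[c:4]1[n:7][n:8][n:2](-c2ccc(C(=O)N(C)C)cc2)[n:6]1`, has a ring of five atoms, four of them nitrogen and one of them carbon. Going round the ring from the atom with the benzene ring, the atoms are N2, N8, N7, C4 and N6, and N6 is bonded back to N2. C4 and N2 are therefore linked by two routes: through the single atom N6 on one side, and through the pair N7 and N8 on the other. N6, N7 and N8 carry no group at all. The neighbours of N2 are N6, N8 and a carbon of the benzene ring. The neighbours of C4 are N6, N7 and the methyl carbon. The dimethylamide group is joined to the benzene ring through its carbonyl carbon, and its nitrogen carries two methyl groups. Nothing else takes part as drawn: there is no second reactant and no catalyst.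

All the bonds that change lie in the ring. Two bonds break, C4-N7 and N2-N8, and these two cuts take the pair N7 and N8 out of the ring as dinitrogen, `[N:7]#[N:8]`, with N8-N7 now a triple bond. The ring is gone from the other product, `C[C:4]#[N+:6][N-:2]c1ccc(C(=O)N(C)C)cc1`, an open chain in which C4-N6 is drawn as a triple bond. N6 now bears a formal positive charge, and N2, still holding its benzene ring, bears a formal negative charge.

B3LYP-D3(BJ)/def2-SVP for energies, geometries and harmonic frequencies alike, an ideal gas at 298.15 K and 1 atm; in this class one molecule passes through the saddle point, and barriers count from the reactant at its lowest located minimum. The Gibbs free energy of activation is the electronic barrier plus the changes in zero-point energy and thermal enthalpy, plus the entropy term, which is minus the temperature times the change in entropy. A correction of -4.2 kcal/mol leads from 38.5 kcal/mol in electronic energy to 34.3 kcal/mol in free energy. By itself the entropy term is -1.2 kcal/mol: on one molecule's way to the saddle point, translation and nearly all rotation stay as they were. 197 reactions counted for the class: a median correction of -4.7 kcal/mol, four in five between -5.0 kcal/mol and -4.1 kcal/mol; here it lies inside that range. Taking 4.7 kcal/mol off the electronic barrier of each of these reactions gave the one in free energy to within 0.6 kcal/mol in at least four cases in five: the margin to keep. Here: 38.5 kcal/mol less 4.7 kcal/mol leaves 33.8 kcal/mol, against 34.3 kcal/mol computed: 0.5 kcal/mol apart, inside the margin.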